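How far along its path does the saddle point of this step lie, how does that position go with the reaction energy, and does this step go with its class?

At the reactant end of the path, before any bond has started to change, a single molecule stands alone, and the whole step reads `CCOC(=O)C[CH2:1][C:8](=O)[N:4]=[N+:6]=[N-:7]>>CCOC(=O)C[CH2:1][N:4]=[C:8]=O.[N:6]#[N:7]`. As drawn, from left to right, this step is a Curtius rearrangement.

The reactant, `CCOC(=O)C[CH2:1][C:8](=O)[N:4]=[N+:6]=[N-:7]`, is an open chain with a functional group at each end: an ethyl ester at one end and an acyl azide at the other, with two methylene groups between them. C1 is the methylene carbon bonded to the carbonyl carbon C8. It carries two hydrogens and the second methylene group, and that second methylene group bears the ester carbonyl carbon. The ester group is therefore bonded to no reacting atom, and one methylene group stands between it and C1. C8 carries a doubly bonded oxygen and has two further partners, C1 and N4. N4 is the azide nitrogen bonded to C8, and it bears no substituent beyond C8 and N6, to which it is drawn with a double bond. N6 carries the formal positive charge. N7, the terminal nitrogen, carries the formal negative charge.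

Three bonds form or break in this step. C1-N4 forms, a new bond from the methylene carbon to the azide nitrogen. C1-C8 breaks, so the chain is cut away from the carbonyl carbon and now hangs on nitrogen. N4-N6 breaks, and N6 and N7 leave as a separate molecule, `N#N`, dinitrogen, with a triple bond between the two atoms. C8-N4 rises to a double bond. At C1 one partner is exchanged, carbon C8 for nitrogen N4, while its two hydrogens and its methylene neighbour stay in place. C8 keeps its oxygen, and in the isocyanate `CCOC(=O)C[CH2:1][N:4]=[C:8]=O` it stands between N4 and that oxygen, with a double bond to each. The formal charges of the azide are gone from both products, and the ester group stands in the isocyanate as it stood in the reactant.

Counted from the minimum at the reactant end of the path, the energies are electronic, at B3LYP-D3(BJ)/def2-SVP in the gas phase; how far a bond has come is measured by the share made of its change in Wiberg bond order from end to end of the path. The step has a barrier of 37.5 kcal/mol and a reaction energy of -45.7 kcal/mol. The saddle point in numbers: C1-N4 2.18 Å (bond order 0.17), C1-C8 1.60 Å (bond order 0.77) and N4-N6 1.83 Å (bond order 0.45). There the three forming and breaking bonds have come 35% of their way on the mean; in its class, 165 steps computed alike, the median is 35% and eight of ten lie between 33% and 36%: this step lies at that median. Of these steps the half with a reaction energy of -47.7 kcal/mol or under has its saddle points at a median of 35%, the other half at 35%: within a point of each other: in this class the two halves do not part; this step is of the less downhill half. From class to class: of the 87 classes computed alike, the third whose median reaction energies are the most downhill (-107.9 kcal/mol to -31.5 kcal/mol) has its classes' saddle points at a median of 27%, the middle third 39%, the third at the uphill end (-9.5 kcal/mol to +39.7 kcal/mol) 51%; this step's class, at -47.7 kcal/mol, is of the first third; for related steps textbooks know this direction, the more downhill the earlier the saddle point, as the Hammond postulate. On a next step of this step's class allow for 2 points to either side of the class's median: eight of ten or more of its steps lie within that. With the geometries unchanged, a better level, ωB97M-V/def2-TZVP, gives this step a barrier of 29.4 kcal/mol and a reaction energy of -53.3 kcal/mol. At ωB97M-V/def2-TZVP the median reaction energy for this step's class would be about -56 kcal/mol in place of -47.7 kcal/mol.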